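Before anything is claimed, look at what the drawing commits to: `CCC[C:7]1=[CH:2][CH:9]=[CH:1][C@@H:6]1[B:5](C)C>>CCC[C:7]1=[CH:6][C@@H:1]([B:5](C)C)[CH:9]=[CH:2]1`. Take the left side. The ring of the reactant has five carbon atoms. Boron B5, which carries two methyl groups, sits on C6, and C6 also carries one hydrogen. One ring neighbour of C6 is C7, which holds the propyl group. The other is C1, which holds a hydrogen. Now the right side. B5 sits on C1, C6 has become a ring carbon with one hydrogen and a double bond to C7, and the propyl group stays on C7.

What has changed, then? B5-C1 forms and B5-C6 breaks. Around the ring, C6-C7 rises to a double bond and C9-C2 rises to a double bond, while C1-C9 drops to a single bond and C2-C7 drops to a single bond. The step drawn here, read from left to right, is a [1,5]-sigmatropic shift of a boryl group around a cyclopentadiene ring.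

The drawing stops there, and a sceptic has to ask what it leaves open. How high is the saddle point between these two structures? From where is that height counted? Does the figure depend on the level of theory, or on the medium around the molecule? And where does the step end, in energy?

A height needs a convention. Throughout, energies are given in electronic energy at ωB97M-V/def2-TZVP//B3LYP-D3(BJ)/def2-SVP in the gas phase, unless something else is named, and a barrier is counted from the reactant at its lowest located minimum. On that footing the calculation finds a 3.1 kcal/mol barrier in electronic energy above the reactant at its lowest located minimum at ωB97M-V/def2-TZVP//B3LYP-D3(BJ)/def2-SVP in the gas phase.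

Is that zero the one and only place to count from? The minimum at the reactant end of the path is a starting point of its own, and the step has a 2.6 kcal/mol barrier in electronic energy above the minimum at the reactant end of the path at ωB97M-V/def2-TZVP//B3LYP-D3(BJ)/def2-SVP in the gas phase.

Next comes the level. What do other levels make of the very same structures? With the saddle point and the minima on both sides kept as optimised at B3LYP-D3(BJ)/def2-SVP, the barrier in electronic energy above the reactant at its lowest located minimum in the gas phase comes to 3.6 kcal/mol at B3LYP-D3(BJ)/def2-SVP, 4.0 kcal/mol at ωB97X-D/6-311+G(d,p), 2.9 kcal/mol at ωB97X-D/def2-SVP, 3.8 kcal/mol at ωB97X-D/def2-TZVP and 3.1 kcal/mol at ωB97M-V/def2-TZVP. How far does each one stand from the level of the geometries? Set against B3LYP-D3(BJ)/def2-SVP, ωB97X-D/6-311+G(d,p)//B3LYP-D3(BJ)/def2-SVP moves the barrier, counted from the reactant at its lowest located minimum, by 0.4 kcal/mol, which counts as about the same, both in electronic energy in the gas phase. Then, set against B3LYP-D3(BJ)/def2-SVP, ωB97X-D/def2-SVP//B3LYP-D3(BJ)/def2-SVP moves the barrier, counted from the reactant at its lowest located minimum, by 0.7 kcal/mol, which counts as about the same, both in electronic energy in the gas phase. The last comparison of this kind runs the same way: set against B3LYP-D3(BJ)/def2-SVP, ωB97X-D/def2-TZVP//B3LYP-D3(BJ)/def2-SVP moves the barrier, counted from the reactant at its lowest located minimum, by 0.2 kcal/mol, which counts as about the same, both in electronic energy in the gas phase.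

Does a surrounding continuum alter the height? Going from the gas phase to a conductor-like polarizable continuum model of acetonitrile at B3LYP-D3(BJ)/def2-SVP, in electronic energy, moves the barrier, counted from the reactant at its lowest located minimum, by 0.2 kcal/mol, which counts as about the same. Next, going from the gas phase to the SMD (solvation model based on density) continuum model of acetonitrile at B3LYP-D3(BJ)/def2-SVP, in electronic energy, moves the barrier, counted from the reactant at its lowest located minimum, by 0.2 kcal/mol, which counts as about the same. A further medium is treated in the same two ways. Going from the gas phase to a conductor-like polarizable continuum model of toluene at B3LYP-D3(BJ)/def2-SVP, in electronic energy, moves the barrier, counted from the reactant at its lowest located minimum, by 0.1 kcal/mol, which counts as about the same. Then, going from the gas phase to the SMD (solvation model based on density) continuum model of toluene at B3LYP-D3(BJ)/def2-SVP, in electronic energy, moves the barrier, counted from the reactant at its lowest located minimum, by 0.0 kcal/mol, which counts as about the same.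

Where does the step lead? The shift has a reaction energy of -0.3 kcal/mol in electronic energy between the minima at the two ends of the path at B3LYP-D3(BJ)/def2-SVP in the gas phase. It also has a reaction energy of -0.6 kcal/mol in electronic energy between the minima at the two ends of the path at ωB97M-V/def2-TZVP//B3LYP-D3(BJ)/def2-SVP in the gas phase.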